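`CC(C)[C:6]#[N+:4][O-:1].C/[CH:8]=[CH:2]/Cl`

Both reactions start from the same molecule, `CC(C)[C:6]#[N+:4][O-:1]`, whose C6 carries an isopropyl group and is bonded to N4, with O1 at the far end. The other partner in each case is an alkene with a methyl group on C8. In both reactions C6-C8 forms, O1-C2 forms, C6-N4 drops to a double bond and C8-C2 drops to a single bond, closing a ring of five atoms. The one difference is the group on C2: a chlorine atom in the chloro member, `C/[CH:8]=[CH:2]/Cl`, and a formyl group in the formyl member, `C/[CH:8]=[CH:2]/C=O`. The varied group sits directly on an atom that takes up a new bond. What does this exchange do to the barrier? And what differs between the two transition states?

Unless something else is named, an energy here is an electronic energy at ωB97M-V/def2-TZVP on geometries from B3LYP-D3(BJ)/def2-SVP in the gas phase, and a barrier is counted from the separated molecules. From the formyl member to the chloro member the barrier in electronic energy above the separated molecules at ωB97M-V/def2-TZVP//B3LYP-D3(BJ)/def2-SVP in the gas phase goes up by 2.7 kcal/mol, from 12.5 kcal/mol to 15.2 kcal/mol. For comparison, the barrier in electronic energy above the separated molecules at B3LYP-D3(BJ)/def2-SVP in the gas phase for the formyl member, 6.7 kcal/mol, is lower than that for the chloro member, 10.6 kcal/mol.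

In both transition states the reacting atoms form a ring of five atoms, and in that of the formyl member the carbonyl group is turned s-cis to the reacting C8-C2 double bond. How far have the new bonds come at this point? Bond orders are Wiberg bond orders in the IAO basis and charges are IAO charges, at B3LYP-D3(BJ)/def2-SVP. The transition state is early in both members, and the two members are about the same in the share of its change in bond order that C6-C8 has made, the share of its change in bond order that O1-C2 has made and the charge on C6, all at the transition state. Within the formyl member, C6-C8 is further along than O1-C2 at the transition state of the formyl member. The step ends in the ring product, and for that end of the path, the reaction energy in electronic energy between the separate, relaxed molecules of the two sides at ωB97M-V/def2-TZVP//B3LYP-D3(BJ)/def2-SVP in the gas phase for the chloro member, -51.6 kcal/mol, is lower than that for the formyl member, -44.2 kcal/mol.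

The remaining contrast is charge. The bond at the changed atom is O1-C2. The chloro member has O1 with a charge of -0.33 e at the transition state of the chloro member, and the formyl member has O1 with a charge of -0.31 e at the transition state of the formyl member. At C2, the atom bearing the varied group, the charge on C2 at the transition state of the formyl member, -0.18 e, is more negative than that at the transition state of the chloro member, -0.13 e. C8 is the other alkene carbon, the site where C6-C8 forms. The charge on C8 at the transition state of the chloro member, -0.15 e, is more negative than that at the transition state of the formyl member, -0.10 e. Does the charge on C8 go along with the barrier here?

In this pair the lower barrier in electronic energy above the separated molecules at ωB97M-V/def2-TZVP//B3LYP-D3(BJ)/def2-SVP in the gas phase goes with the less negative charge on C8 at the transition state.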